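For `COC(=O)CC[C@@:9]1([N:2](C)C)[N:6]=[N:8]1>>COC(=O)CC[C:9][N:2](C)C.[N:6]#[N:8]`, which bonds change between the labelled atoms, what sits at those atoms, and what barrier does the calculation give for this step?

The bonds to be broken are C9-N6 and C9-N8, the two ring bonds at the carbon. As drawn, from left to right, this step is a loss of dinitrogen from a diazirine to a carbene. As for bonds to be made, the drawn reaction joins no atoms that start apart: N6 and N8 are already bonded to each other, and so are C9 and N2.

The reactant is a ring of three atoms, C9, N6 and N8, with a double bond between the two nitrogens. C9 is the one carbon of that ring and carries no hydrogen. Its two substituents outside the ring are a dimethylamino group, attached through N2, and a chain of two methylene groups ending in a methyl ester. N2 bears two methyl groups besides C9 and carries no hydrogen either. The carbonyl carbon of the ester group is the third carbon along the chain from C9. No formal charge is drawn on any atom, and the ester group and the methyl groups on N2 are untouched by the bond changes as drawn.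

Two molecules stand to the right of the arrow, and every atom of the reactant appears in one of them. One is dinitrogen, in which N6-N8 is a triple bond where the ring had a double bond. The other is the open-chain carbene: the ring is gone, and C9 now bears two substituents, N2 and the neighbouring methylene carbon. The C9-N2 bond is drawn single on both sides of the arrow.

Counted from the reactant at its lowest located minimum: electronic energies, gas phase, geometries from B3LYP-D3(BJ)/def2-SVP throughout. From B3LYP-D3(BJ)/def2-SVP to B3LYP-D3(BJ)/def2-TZVP this step's barrier goes from 20.3 kcal/mol to 15.7 kcal/mol: by -4.6 kcal/mol. Among the 53 steps of its class computed alike the median move is -4.3 kcal/mol; between -5.3 kcal/mol and -3.4 kcal/mol lie eight of ten: this step lies inside that span. In eight of ten or more of these steps the class's median, added to the barrier at B3LYP-D3(BJ)/def2-SVP, gave the barrier at B3LYP-D3(BJ)/def2-TZVP to within 1.0 kcal/mol: on a next step of the class computed alike allow for that much. For this step the sum is 16.0 kcal/mol and the barrier at B3LYP-D3(BJ)/def2-TZVP 15.7 kcal/mol: 0.3 kcal/mol apart, within the allowance; taken as it is, the barrier at B3LYP-D3(BJ)/def2-SVP misses that at B3LYP-D3(BJ)/def2-TZVP by 4.6 kcal/mol; this step is itself among the 53 steps counted.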